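`[H]/N=C/O[CH:1]=[O:8]`

Let us draw the ring on the board: C1, H1 and O8, three atoms, and every bond that forms or breaks sits among them. The reactant is `[H]/N=C/O[CH:1]=[O:8]`. C1 is the formyl carbon; it carries H1, it is doubly bonded to O8, and its third neighbour is the ester oxygen that leads on to the imine end of the chain. The product is `[H]/N=C/[O+]=[C-:1][OH:8]`. There the former H1 sits on O8, and C1 is drawn with a negative formal charge beside an ester oxygen drawn with a positive one. The imine end is written the same way on both sides of the arrow.

So what has to happen is plain from the drawing. C1-H1 breaks. O8-H1 forms. C1-O8 drops to a single bond, and the bond from C1 to the ester oxygen rises to a double bond. The hydrogen moves from one atom to its direct neighbour, and the triangle is the whole stage for that move.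

We put our questions on the board. Where on the path does the transition state lie? How long are the two bonds to H1 at that point, and what bond orders do they carry? How high is the climb? And where do the atoms stand when the changes are close to their end?

Two conventions come in now, and then we walk. On bond orders, the bond orders are of Wiberg's kind, in the IAO basis. On energies, what follows is electronic energy at B3LYP-D3(BJ)/def2-SVP in the gas phase wherever nothing else is named, with each barrier counted from the minimum at the reactant end of the path.

We start from the reactant end and keep our eyes on H1 and its two partners in the triangle. We stop at the top of the profile and look at both distances to H1 at once. The calculation places us here: 32% into the stretch of the path in which the bonds change, the electronic energy at B3LYP-D3(BJ)/def2-SVP in the gas phase stands at 83.2 kcal/mol above the minimum at the reactant end of the path; O8-H1 is 1.22 Å long (bond order 0.33), C1-H1 is 1.25 Å long (0.52). As to where that top sits, judged by how far the bond changes have come, the transition state is early. As to the shape of the profile, the path runs in one stage.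

Now the height itself. For this hydrogen shift the calculation gives an 83.2 kcal/mol barrier in electronic energy above the minimum at the reactant end of the path at B3LYP-D3(BJ)/def2-SVP in the gas phase. On the same geometries, the second functional gives an 80.7 kcal/mol barrier in electronic energy above the minimum at the reactant end of the path at ωB97M-V/def2-TZVP//B3LYP-D3(BJ)/def2-SVP in the gas phase.

How does each of the two bonds to H1 pace its own change? For the bond to carbon the calculation finds that C1-H1 reaches half of its change at 38% of the stretch of the path in which the bonds change. For the bond to oxygen it finds that O8-H1 reaches half of its change at 44% of that stretch.

From here we walk on toward the product end. What is there to look at next? H1 again: its distance to O8, its distance to C1, and the bond order that each contact carries. We also want the energy at that place, counted from the same minimum as all the others. Close to the end of the changes the calculation shows the triangle like this: 95% into the stretch of the path in which the bonds change, the electronic energy at B3LYP-D3(BJ)/def2-SVP in the gas phase stands at 57.7 kcal/mol above the minimum at the reactant end of the path; O8-H1 is 0.98 Å long (bond order 0.77), C1-H1 is 1.61 Å long (0.06).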